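The bonds to be made and altered in `C=[C:3]=[C:7](C)[N:9]=[C:4]=O>>C=[C:3]1[C:4](=O)[N:9]=[C:7]1C` are C4-C3, C7-C3, C7-N9 and N9-C4. The bonds that change in this step: a carbon-carbon bond forms, a carbon-nitrogen single bond becomes a double bond, a carbon-carbon double bond becomes a single bond and a carbon-nitrogen double bond becomes a single bond; the members of its class, steps that start from one molecule, drawn from a public data set and recomputed here, share this pattern. The class takes in which changing bonds share an atom and leaves out all else in a structure; in size the members go up to 10 non-hydrogen atoms. The reactant is one open-chain molecule, an allene whose substituted end carries an isocyanate group. C3 is the central allene carbon: it bears no hydrogen and is double-bonded both to a terminal methylene carbon and to C7. C7 carries a methyl group and a single bond to N9. N9 is the isocyanate nitrogen, double-bonded to C4, and C4 is double-bonded in turn to the oxygen. The chain from C3 through C7 and N9 to C4 has three bonds, and its two ends are the atoms that become joined. C4 is a carbon with two double bonds, as C3 is. At the saddle point the reacting atoms form a ring of four atoms. New in the product is a four-membered ring of C3, C4, N9 and C7. On that ring C3 bears an exocyclic methylene group, C4 a carbonyl oxygen, and C7 a methyl group along with its double bond to N9. Geometries from B3LYP-D3(BJ)/def2-SVP; on them electronic energies in the gas phase, barriers from the minimum at the reactant end of the path. 35.7 kcal/mol at B3LYP-D3(BJ)/def2-SVP, 33.5 kcal/mol at ωB97M-V/def2-TZVP: this step's barrier moves by -2.2 kcal/mol between the two. Its class, 289 steps computed alike, has a median of -0.8 kcal/mol for that change, with eight of ten from -3.4 kcal/mol to +0.7 kcal/mol: this step lies inside that span. Here the allowance outweighs the class's median move, -0.8 kcal/mol; take the barrier at B3LYP-D3(BJ)/def2-SVP of a next step computed alike and add the median of its class; the barrier at ωB97M-V/def2-TZVP should lie within 2.6 kcal/mol of that: eight of ten or more of the counted steps lay inside. Taken as it is, this step's barrier at B3LYP-D3(BJ)/def2-SVP misses the one at ωB97M-V/def2-TZVP by 2.2 kcal/mol; adding the median gives 34.9 kcal/mol and leaves 1.4 kcal/mol: within the allowance. The 289 steps counted include this step.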